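Look at the groups on the reacting atoms of this step: `C[C:8]#[N+:9][CH-:2][C:1](OC(F)(F)F)=[CH2:3]>>C[C:8]1=[N:9][CH:2]=[C:1](OC(F)(F)F)[CH2:3]1`. As drawn, from left to right, this step is a 1,5-electrocyclisation of a C-vinyl nitrile ylide.

What carries what on the left side? The reactant is an open chain with two formal charges: N9 is positive and C2 is negative. C8 bears a methyl group and is triple-bonded to N9. C2 bears one hydrogen and is singly bonded to both N9 and C1. C1 bears a trifluoromethoxy group, joined through its oxygen, and is double-bonded to C3. C3 is a methylene end with two hydrogens. You can trace the chain from C8 through N9, C2 and C1 to C3, a stretch of five atoms from end to end.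

And the right side? The product is a neutral ring of five atoms, C8, N9, C2, C1 and C3, and you find no formal charge on it. Which bond is new? C8-C3 forms, and it joins the two ends of that stretch. Which bond is gone? None breaks as drawn. What becomes of the others? C2-C1 rises to a double bond, C1-C3 drops to a single bond, and C8-N9, triple in the reactant, is double in the product.

A reaction energy is the difference between the reactant and the product, each at its lowest located minimum; the geometries come from B3LYP-D3(BJ)/def2-SVP and stay the same at both levels; all energies are electronic energies in the gas phase. At M06-2X/def2-TZVP this step's reaction energy is -44.5 kcal/mol; at ωB97M-V/def2-TZVP it is -48.3 kcal/mol, a shift of -3.8 kcal/mol. Within the class, over 99 counted steps, the median shift is -3.9 kcal/mol and eight of ten fall between -4.2 kcal/mol and -3.2 kcal/mol; this step is among those counted and lies inside that span. On a further step of the class, the reaction energy at ωB97M-V/def2-TZVP is estimated as the one at M06-2X/def2-TZVP less 3.9 kcal/mol, usually to within 0.7 kcal/mol, as far as that span reaches from the median; the margin is on the shift between the two levels alone, not on how accurate either level is. Worked on this step, -44.5 kcal/mol less 3.9 kcal/mol makes -48.4 kcal/mol, against -48.3 kcal/mol at ωB97M-V/def2-TZVP, 0.1 kcal/mol away, inside the margin.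

How often such an estimate holds was counted on some computed cases of the class; for further cases it may hold less often.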